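`[CH:9]#[N+:5][S-:6].c1coc([C:1]2=[CH:4]CCC2)c1`

A furan ring sits on C1 of the alkene `c1coc([C:1]2=[CH:4]CCC2)c1`, joined through the ring carbon next to its oxygen. C1 carries no hydrogen. C4, its partner across the double bond, carries one hydrogen. Each of the two alkene carbons also carries a methylene group of the five-membered carbocycle.

In the other molecule, `[CH:9]#[N+:5][S-:6]`, three atoms stand in a row. C9 carries one hydrogen and a triple bond to N5, N5 bears the formal positive charge, and S6 at the other end of the chain bears the formal negative charge. The drawn reaction joins the carbon end of this chain to the carbon that bears the furan ring, and the sulfur end to the alkene carbon that bears the hydrogen.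

Drawn in full, the step is `[CH:9]#[N+:5][S-:6].c1coc([C:1]2=[CH:4]CCC2)c1>>c1coc([C@@:1]23CCC[C@@H:4]2[S:6][N:5]=[CH:9]3)c1`.

As drawn, from left to right, this step is a 1,3-dipolar cycloaddition of a nitrile sulfide to an alkene.

C9-C1 forms and S6-C4 forms: these are the two new bonds. C1-C4 drops to a single bond, and C9-N5 drops to a double bond. C1 ends up bonded to four carbons, while C4 keeps its hydrogen and gains the sulfur. The product has two five-membered rings sharing an edge, besides the furan ring.

What follows is electronic energy at B3LYP-D3(BJ)/def2-SVP in the gas phase wherever nothing else is named, with each barrier counted from the complex of the two partners. By bond order is meant the Wiberg bond order in the IAO basis.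

The atoms to watch are C9 and C1 on one side, S6 and C4 on the other. In the calculation, 3% into the stretch of the path in which the bonds change, the electronic energy at B3LYP-D3(BJ)/def2-SVP in the gas phase stands at 8.2 kcal/mol above the complex of the two partners; C9-C1 is 2.62 Å long (bond order 0.05), S6-C4 is 2.95 Å long (0.07).

Where does the transition state lie? The transition state lies at 32% of the stretch of the path in which the bonds change.

How high does that saddle point stand? The step carries a barrier in electronic energy above the complex of the two partners at B3LYP-D3(BJ)/def2-SVP in the gas phase that comes to 13.7 kcal/mol. Beside it stands a barrier in electronic energy above the complex of the two partners at ωB97M-V/def2-TZVP//B3LYP-D3(BJ)/def2-SVP in the gas phase that comes to 16.4 kcal/mol.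

How far have the two forming bonds come at the transition state? The two forming bonds have made 29% of their change in bond order at the transition state, on average: by that measure (under 40% early, over 60% late) it is early; where it lies on the way, in per cent of the stretch, is another measure. The path runs in one stage.

Which lengths and bond orders do C9-C1 and S6-C4 reach on the other side of the transition state? 97% into the stretch of the path in which the bonds change, the electronic energy at B3LYP-D3(BJ)/def2-SVP in the gas phase stands at 21.6 kcal/mol below the complex of the two partners; C9-C1 is 1.55 Å long (bond order 0.93), S6-C4 is 2.14 Å long (0.87). The point at 97% of that stretch is not the path's end: its energy stands 11.8 kcal/mol above the minimum at the product end of the path. The calculation gives the step a reaction energy of -33.4 kcal/mol in electronic energy between the minima at the two ends of the path at B3LYP-D3(BJ)/def2-SVP in the gas phase. With the geometries unchanged, a better level, ωB97M-V/def2-TZVP, gives this step a reaction energy of -43.3 kcal/mol.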